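`C[C:1](=O)[O:7][N-:6][C:8](=[O:9])[C:4]1(C#N)CCC1`

Start with C4-N6, C4-C8 and N6-O7, the three bonds that this reaction has to change, and keep the reaction as drawn in front of you: `C[C:1](=O)[O:7][N-:6][C:8](=[O:9])[C:4]1(C#N)CCC1>>C[C:1](=O)[O-:7].N#C[C:4]1([N:6]=[C:8]=[O:9])CCC1`. Read it with me. C4-N6 forms, while C4-C8 and N6-O7 break.

What does the reactant hold? It contains a four-membered carbon ring. The ring carbon C4 carries a cyano group and the carbonyl carbon C8. C8 is bonded to O9 and to N6, and N6 bears the negative charge. N6 is joined through O7 to the acetyl carbon C1. So C4 trades its partner C8 for N6, and O7 departs with the acetyl group, taking the negative charge along. What about C8-N6? It rises to a double bond in the drawn product. The cyano group and the ring come through unchanged as drawn.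

As drawn, from left to right, this step is a Lossen rearrangement of an O-acyl hydroxamate anion to an isocyanate and a carboxylate ion.

What stands open for you now? How high is the saddle point of this step? How does that number change with the level of theory? How far does the medium move it? And where does the path end?

One saddle point can carry several barrier numbers, all of them correct, so we need a common footing. Before any energy enters, fix the setting, unless another is named: electronic energy, ωB97M-V/def2-TZVP//B3LYP-D3(BJ)/ma-def2-SVP (with p functions on hydrogen), a conductor-like polarizable continuum model of water, with a barrier measured from the reactant at its lowest located minimum; the geometries were optimised in that medium too.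

How high is the pass, then? This step has a barrier of 34.7 kcal/mol at ωB97M-V/def2-TZVP//B3LYP-D3(BJ)/ma-def2-SVP (with p functions on hydrogen) in a conductor-like polarizable continuum model of water, in electronic energy, above the reactant at its lowest located minimum.

Now keep those same structures and change the level of theory alone. On the geometries optimised at B3LYP-D3(BJ)/ma-def2-SVP (with p functions on hydrogen), the saddle point's and those of the minima on both sides, the barrier in electronic energy above the reactant at its lowest located minimum in a conductor-like polarizable continuum model of water comes to 30.0 kcal/mol at B3LYP-D3(BJ)/ma-def2-SVP (with p functions on hydrogen), 26.8 kcal/mol at B3LYP-D3(BJ)/def2-TZVP, 35.7 kcal/mol at M06-2X/def2-TZVP and 34.7 kcal/mol at ωB97M-V/def2-TZVP.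

What about the medium? Take the continuum models one at a time. For the first of them, going from the gas phase to a conductor-like polarizable continuum model of dichloromethane at B3LYP-D3(BJ)/ma-def2-SVP (with p functions on hydrogen), both on the geometries optimised in a conductor-like polarizable continuum model of water, in electronic energy, moves the barrier, counted from the reactant at its lowest located minimum, by 0.7 kcal/mol: the two values count as about the same. Next, going from the gas phase to a conductor-like polarizable continuum model of acetonitrile at B3LYP-D3(BJ)/ma-def2-SVP (with p functions on hydrogen), both on the geometries optimised in a conductor-like polarizable continuum model of water, in electronic energy, moves the barrier, counted from the reactant at its lowest located minimum, by 0.8 kcal/mol: the two values count as about the same. And for the third, going from the gas phase to a conductor-like polarizable continuum model of water at B3LYP-D3(BJ)/ma-def2-SVP (with p functions on hydrogen), both on the geometries optimised in a conductor-like polarizable continuum model of water, in electronic energy, moves the barrier, counted from the reactant at its lowest located minimum, by 0.9 kcal/mol: the two values count as about the same.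

Where does the step lead? It ends with a -28.7 kcal/mol reaction energy at B3LYP-D3(BJ)/ma-def2-SVP (with p functions on hydrogen) in a conductor-like polarizable continuum model of water, in electronic energy, between the minima at the two ends of the path. The same path has a -24.8 kcal/mol reaction energy at ωB97M-V/def2-TZVP//B3LYP-D3(BJ)/ma-def2-SVP (with p functions on hydrogen) in a conductor-like polarizable continuum model of water, in electronic energy, between the minima at the two ends of the path.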